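`COC[C:2]#[N+:8][S-:6].FC(F)(F)[N:4]=[CH2:7]`

In the first molecule C2 carries a methoxymethyl group and is triply bonded to N8, which bears the formal positive charge, and N8 is joined to the terminal sulfur S6, which bears the formal negative charge. In the second molecule the methylene end C7 is double-bonded to N4, and N4 carries the trifluoromethyl group. The reaction as drawn is `COC[C:2]#[N+:8][S-:6].FC(F)(F)[N:4]=[CH2:7]>>COC[C:2]1=[N:8][S:6][N:4](C(F)(F)F)[CH2:7]1`. As drawn, from left to right, this step is a 1,3-dipolar cycloaddition of a nitrile sulfide to an imine. This way round is one of two ways in which these two partners could add; calculation alone does not settle which way such partners take in an experiment.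

Two bonds form, C2-C7 and S6-N4, and a five-membered ring closes through C2, N8, S6, N4 and C7. C7-N4 drops to a single bond, and C2-N8, triple on the left, is drawn double on the right. How high is the saddle point between these two ends? Is there one number for it, or does the number depend on the kind of energy and on the place where the count starts?

Throughout, the level is ωB97M-V/def2-TZVP//B3LYP-D3(BJ)/def2-SVP in the gas phase, the energies are given in electronic energy and a barrier is counted from the separated molecules, unless something else is named. For this saddle point the calculation finds a barrier of 10.8 kcal/mol in electronic energy above the separated molecules at ωB97M-V/def2-TZVP//B3LYP-D3(BJ)/def2-SVP in the gas phase. Bare electronic energy is the starting place for every other kind of energy. Zero-point energy is the vibrational energy that every molecule retains in its lowest vibrational state, even at absolute zero. With this term included, the saddle point has a barrier of 11.7 kcal/mol in electronic energy with zero-point energy above the separated molecules at ωB97M-V/def2-TZVP//B3LYP-D3(BJ)/def2-SVP in the gas phase. Thermal corrections lead on to enthalpy, with a barrier of 11.2 kcal/mol in enthalpy above the separated molecules at ωB97M-V/def2-TZVP//B3LYP-D3(BJ)/def2-SVP in the gas phase.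

Free energy brings two further choices, the treatment of the low modes and the standard state. The plain harmonic treatment gives a barrier of 24.9 kcal/mol in free energy (harmonic, 1 atm) above the separated molecules at ωB97M-V/def2-TZVP//B3LYP-D3(BJ)/def2-SVP in the gas phase. The treatment after Grimme gives a barrier of 25.5 kcal/mol in free energy (low modes after Grimme, 1 atm) above the separated molecules at ωB97M-V/def2-TZVP//B3LYP-D3(BJ)/def2-SVP in the gas phase. A change of standard state applies to each of these two treatments. The harmonic one then gives a barrier of 23.0 kcal/mol in free energy (harmonic, 1 M) above the separated molecules at ωB97M-V/def2-TZVP//B3LYP-D3(BJ)/def2-SVP in the gas phase. The one after Grimme gives a barrier of 23.6 kcal/mol in free energy (low modes after Grimme, 1 M) above the separated molecules at ωB97M-V/def2-TZVP//B3LYP-D3(BJ)/def2-SVP in the gas phase.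

All of these values start from the separated molecules. The reactant end of the path is a minimum of its own, the complex of the two partners, and the count can start there as well. From this zero the calculation yields a barrier of 19.9 kcal/mol in electronic energy above the complex of the two partners at ωB97M-V/def2-TZVP//B3LYP-D3(BJ)/def2-SVP in the gas phase. The same zero in free energy yields a barrier of 21.1 kcal/mol in free energy (low modes after Grimme, 1 M) above the complex of the two partners at ωB97M-V/def2-TZVP//B3LYP-D3(BJ)/def2-SVP in the gas phase.

What remains is the far end of the path, the ring `COCC1=NSN(C(F)(F)F)C1`. The step has a reaction energy that comes to -30.2 kcal/mol in electronic energy between the minima at the two ends of the path at ωB97M-V/def2-TZVP//B3LYP-D3(BJ)/def2-SVP in the gas phase. The same path has a reaction energy that comes to -19.9 kcal/mol in electronic energy between the minima at the two ends of the path at B3LYP-D3(BJ)/def2-SVP in the gas phase.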